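Start with the drawing, `CO/[CH:1]=[CH:4]/[CH:7]=[CH:3]/C.O=C1OC[CH:6]=[CH:8]1>>CO[C@@H:1]1[CH:4]=[CH:7][C@H:3](C)[C@@H:8]2C(=O)OC[C@H:6]12`, and with what sits on the reacting carbons. Partner A is `C/[CH:3]=[CH:7]/[CH:4]=[CH:1]/OC`, which bears C1, C3, C4 and C7, and partner B is `O=C1[CH:8]=[CH:6]CO1`, which bears C6 and C8. In the open chain of partner A, a methoxy group sits on C1 and a methyl group on C3, the two end carbons, with C4 and C7 between them. In the five-membered ring of partner B, C8 stands next to the carbonyl carbon of the ring, and C6 stands next to the ring's methylene group, which is bonded to the ring oxygen.

As drawn, from left to right, this step is a Diels-Alder reaction.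

Two bonds form, C3-C8 and C1-C6, and a new six-membered ring closes. C3-C7 and C4-C1 drop to single bonds, C7-C4 rises to a double bond, and C8-C6 drops to a single bond.

With different groups at the two ends of the chain, and different neighbours on the two ring carbons, how long are the new bonds at the transition state? The optimised structure has C3-C8 at 2.28 Å and C1-C6 at 2.18 Å at the transition state. The path runs on to a C3-C8 distance of 1.55 Å at the product end of the path and a C1-C6 distance of 1.56 Å. The reacting atoms form a ring of six atoms in an endo transition state.

The charges are IAO charges and the bond orders are of Wiberg's kind, in the IAO basis, at B3LYP-D3(BJ)/def2-SVP. How far has each new bond come? Here C3-C8 stands at 33% of its change in bond order at the transition state, and C1-C6 stands at 39% of its change in bond order. Inside the chain, the calculation has C7-C4 with a bond order of 1.42 and C3-C7 with a bond order of 1.46.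

Where between reactant and product does this structure lie? This is an early transition state. Is there an intermediate on the way? The path runs in one stage, with a synchronicity of 0.92 at the transition state.

How high is the climb? The setting, unless another is named: electronic energy, ωB97M-V/def2-TZVP//B3LYP-D3(BJ)/def2-SVP, the gas phase, with a barrier measured from the separated molecules. Here the climb comes out as a 19.8 kcal/mol barrier in electronic energy above the separated molecules at ωB97M-V/def2-TZVP//B3LYP-D3(BJ)/def2-SVP in the gas phase.

What does it cost to bend each partner into shape? The electronic distortion energy of partner B at B3LYP-D3(BJ)/def2-SVP in the gas phase, 12.0 kcal/mol, is smaller than that of partner A, 22.9 kcal/mol. The 22.9 kcal/mol of electronic energy to distort partner A, the 12.0 kcal/mol of electronic energy to distort partner B and the electronic interaction energy of -22.1 kcal/mol between them add up to the barrier of 12.8 kcal/mol in electronic energy above the separated molecules at B3LYP-D3(BJ)/def2-SVP in the gas phase.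

Where does the step end? The calculation arrives at a -35.4 kcal/mol reaction energy in electronic energy between the separate, relaxed molecules of the two sides at ωB97M-V/def2-TZVP//B3LYP-D3(BJ)/def2-SVP in the gas phase.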